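`C[CH2:5][N:2]1C[C@H:6]1CO`

With H5-H6 to be made and C5-H5 and C6-H6 to be broken in `C[CH2:5][N:2]1C[C@H:6]1CO>>C[CH-:5][N+:2]1=[C:6](CO)C1.[H][H]`, what barrier does this step have, and how does it stand among steps of its kind?

The class of this step gathers steps that start from one molecule, drawn from two public data sets and recomputed alike, in each of which, as here, a hydrogen-hydrogen bond forms, two carbon-hydrogen bonds break and a carbon-nitrogen single bond becomes a double bond. The class takes in which changing bonds share an atom and leaves out all else in a structure; in size the members go up to 7 non-hydrogen atoms.

The reactant `C[CH2:5][N:2]1C[C@H:6]1CO` is one molecule with a three-membered ring made of N2, C6 and a methylene carbon. An ethyl group stands on N2, and C5 is the methylene carbon of that ethyl group, bonded to N2 and to a methyl group and carrying H5 as one of its two hydrogens. C6 is a ring carbon and a stereocentre as drawn, carrying H6 and a hydroxymethyl group. The two hydrogens that leave stand on different carbons, both bonded to N2: C5 outside the ring and C6 inside it. They come away as the molecule `[H][H]`, and one molecule has become two. New in the other product, `C[CH-:5][N+:2]1=[C:6](CO)C1`, are a double bond from N2 to C6, a formal positive charge on N2 and a formal negative charge on C5. C5 now bears one hydrogen, and C6 now bears none.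

On geometries from B3LYP-D3(BJ)/def2-SVP throughout: electronic energies in the gas phase, with barriers from the minimum at the reactant end of the path. This step's barrier reads 90.2 kcal/mol at M06-2X/def2-TZVP and 90.4 kcal/mol at ωB97M-V/def2-TZVP, a move by +0.2 kcal/mol. Its class, 49 steps computed alike, has a median of +0.1 kcal/mol for that change, with eight of ten from -0.5 kcal/mol to +0.5 kcal/mol: this step lies inside that span. In the median the class hardly moves, by +0.1 kcal/mol: what matters is the allowance; for a next step computed alike expect the barrier at ωB97M-V/def2-TZVP within 0.6 kcal/mol of its barrier at M06-2X/def2-TZVP plus the class's median: the sum lay that near in eight of ten or more of the steps counted. If nothing is added, this step's barrier at M06-2X/def2-TZVP is 0.2 kcal/mol off the one at ωB97M-V/def2-TZVP; the class's median added gives a sum of 90.3 kcal/mol, 0.1 kcal/mol away: within the allowance. This step is itself among the 49 steps counted.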